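Which bonds change between which atoms in `c1ccc(/[CH:7]=[CH:2]/[CH2:1][N:4]=[N+:8]=[N-:5])nc1>>c1ccc([C@@H:7]([N:5]=[N+:8]=[N-:4])[CH:2]=[CH2:1])nc1`, and how high is the barrier of this step? N5-C7 has to be made and N4-C1 has to be broken. As drawn, from left to right, this step is a [3,3]-sigmatropic shift of an allylic azide (Winstein rearrangement). The reactant carries a pyridine ring, joined to C7 through the ring carbon next to the ring nitrogen. C7 bears that ring and one hydrogen, and C2 bears one hydrogen. C2-C7 is drawn as a trans double bond, with the pyridine ring and C1 on opposite sides of it. C1 is a methylene carbon bonded to N4, the inner nitrogen of the azide group. That group runs from N4 through N8 to N5: N8 carries the formal positive charge, N5 at the free end carries the formal negative charge, and N5-N8 and N8-N4 are both drawn as double bonds. The six atoms C7, C2, C1, N4, N8 and N5 make one unbroken chain, and N5-C7 joins its two ends. No bond of the pyridine ring changes. In the carbon part of the chain, C1-C2 rises to a double bond and C2-C7 drops to a single bond. The product therefore has a terminal alkene, with C1 as its methylene end. The azide group now stands on C7 through N5, and N4 is the free end with the formal negative charge. C7 bears four different groups, the hydrogen, the pyridine ring, N5 and C2, and is a new stereocentre, drawn as one configuration. Electronic energies in the gas phase, barriers from the reactant at its lowest located minimum; both levels on geometries from B3LYP-D3(BJ)/def2-SVP. This step's barrier is 25.4 kcal/mol at B3LYP-D3(BJ)/def2-SVP and 22.8 kcal/mol at B3LYP-D3(BJ)/def2-TZVP: it moves by -2.6 kcal/mol. The class's own record, 46 steps computed alike: a median move of -2.2 kcal/mol, eight of ten from -2.6 kcal/mol to -1.6 kcal/mol: this step lies at the lower edge of that span. What to allow for on a next step of this class computed alike: 0.6 kcal/mol around the barrier at B3LYP-D3(BJ)/def2-SVP with the class's median added, as in eight of ten or more of these steps. On this step itself 25.4 kcal/mol with the median added gives 23.2 kcal/mol, 0.4 kcal/mol from the 22.8 kcal/mol at B3LYP-D3(BJ)/def2-TZVP: within that allowance; taken as it is, the barrier at B3LYP-D3(BJ)/def2-SVP misses that at B3LYP-D3(BJ)/def2-TZVP by 2.6 kcal/mol; this step is itself among the 46 steps counted.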